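Here is the molecule: `Cc1ncc2c[c:1](-c3c(Cl)cccc3Cl)[c:6]([NH:5][C:2](=[O:7])[CH:8](C)[CH3:3])nc2n1`. Start at the far end, at the methyl group on the pyrimidine ring. That ring shares an edge with a pyridine ring, whose C1 carries a phenyl ring with a chlorine on each carbon flanking the link. Beside C1 stands C6, bonded to a ring nitrogen and to N5. N5 holds H5 and the carbonyl carbon C2, which bears O7 and C8, and C8 carries two methyl groups, C3 among them. What happens here is a rotation about the carbon-nitrogen bond in an N-aryl amide. The moving bond is C2-N5, and the chlorinated phenyl ring on C1 sits beside the amide that turns on it. Which atom faces O7 at each end of the motion? What happens to C2-N5 and C2-O7 at the top, and does N5 leave its plane there? Do C6-N5 and C2-C8 stay still while C2-N5 turns? What does the climb cost, and where does the second form lie? The energies and structures were computed with a neural network potential named OrbMol v2. Take the ends first. In the form it leaves H5 stands on the side of O7, and in the form it reaches C6 does. The dihedral angle O7-C2-N5-H5 passes from about 5° in the form it leaves to 92° at the transition state and to about 165° in the form it reaches. The torsion angle O7-C2-N5-C6 goes from about -170° in the form it leaves to -74° at the saddle point and to about 0° in the form it reaches. Now the bonds at the top. C2-N5 reads 1.46 Å at the transition state, against 1.40 Å in the form it leaves and 1.39 Å in the form it reaches. In the form it leaves C2-O7 is 1.21 Å, at the saddle point 1.19 Å, in the form it reaches 1.20 Å. The sum of the three bond angles at N5 reads about 360° in the transition structure, against 360° in the form it leaves and 358° in the form it reaches. Then the neighbours. A turn about C6-N5 comes with the motion, and the departure from flat about C6-N5 is about 10° in the form it leaves, about 10° in the transition structure and about 35° in the form it reaches. A turn about C2-C8 comes with the motion, and the torsion angle N5-C2-C8-C3 runs from about 70° through -63° at the saddle point to about -70°. OrbMol v2 was built to copy ωB97M-V with def2-TZVPD. Now for the energies. Barriers start from the starting minimum, in gas-phase electronic energy. The path crosses a saddle point 11.5 kcal/mol above the start. One starting conformer underlies the barrier. The second minimum sits 5.5 kcal/mol above the first. The form it reaches faces a return barrier of 6.0 kcal/mol. Only one of the two ways over the top was computed.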